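What happens to the atoms in this step, and what can be said about its barrier?

Start from the reaction as drawn, `[CH:1]#[N+:9][NH-:8].CO/[CH:2]=[CH:4]/[N+](=O)[O-]>>CO[C@H:2]1[NH:8][N:9]=[CH:1][C@@H:4]1[N+](=O)[O-]`, and look at what sits on the reacting atoms. The step drawn here, read from left to right, is a 1,3-dipolar cycloaddition of a nitrile imine to an alkene.

The nitrile imine, `[CH:1]#[N+:9][NH-:8]`, is a chain of three heavy atoms that carries no substituent beyond hydrogen. C1 bears one hydrogen and is triply bonded to N9. N9 bears no hydrogen and carries a formal positive charge. N8 bears one hydrogen and carries a formal negative charge.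

The alkene, `CO/[CH:2]=[CH:4]/[N+](=O)[O-]`, has a double bond between C2 and C4, with one hydrogen on each of these carbons. C2 bears a methoxy group through its oxygen. C4 bears a nitro group through its nitrogen, and the nitrogen and one oxygen of that group carry formal charges of their own. The two groups are drawn trans across the double bond.

Two bonds form between these molecules. C1, the carbon end of the chain, joins C4, the carbon with the nitro group, and C1-C4 is the new carbon-carbon bond. N8, the nitrogen end of the chain, joins C2, the carbon with the methoxy group, and N8-C2 is the new carbon-nitrogen bond. C4-C2 drops to a single bond, and C1-N9 drops to a double bond.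

The product, `CO[C@H:2]1[NH:8][N:9]=[CH:1][C@@H:4]1[N+](=O)[O-]`, holds a new ring of five atoms. The formal charges on N8 and N9 are gone, and C2 and C4 are stereocentres as drawn.

Geometries from B3LYP-D3(BJ)/def2-SVP; on them electronic energies in the gas phase, barriers from the separated molecules. From B3LYP/def2-SVP to B3LYP-D3(BJ)/def2-SVP this step's barrier goes from 8.3 kcal/mol to 2.5 kcal/mol: by -5.8 kcal/mol. The 173 steps of its class computed alike show -6.6 kcal/mol in the median for that change, eight of ten between -7.9 kcal/mol and -5.7 kcal/mol: this step lies inside that span. What to allow for on a next step of this class computed alike: 1.3 kcal/mol around the barrier at B3LYP/def2-SVP with the class's median added, as in eight of ten or more of these steps. Held against this step: the sum, 1.7 kcal/mol, lies 0.8 kcal/mol from the barrier at B3LYP-D3(BJ)/def2-SVP, 2.5 kcal/mol: inside the allowance.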